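Which bonds have to be made and broken in `C[N+:9](=[CH2:6])[CH2-:4].CO[C:2](C)=[CH2:8]>>CO[C@@:2]1(C)[CH2:4][N:9](C)[CH2:6][CH2:8]1`, and how high is the barrier of this step?

Two bonds have to be made, C6-C8 and C4-C2, while C6-N9 and C8-C2 each drop to a single bond. The step drawn here, read from left to right, is a 1,3-dipolar cycloaddition of an azomethine ylide to an alkene. In the ylide, N9 carries a methyl group and the positive charge; it is doubly bonded to the methylene carbon C6 and singly bonded to C4, a methylene carbon with the negative charge. In the alkene, the methylene carbon C8 is doubly bonded to C2, and C2 carries a methoxy group and a methyl group. The new bonds close a five-membered ring of C2, C4, N9, C6 and C8, a pyrrolidine. N9 is now a neutral amine nitrogen with its methyl group, and C2 bears the methoxy group, the methyl group and two ring bonds.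

The geometries come from B3LYP-D3(BJ)/def2-SVP; the barriers, electronic energies in the gas phase, count from the separated molecules. Between B3LYP/def2-SVP and B3LYP-D3(BJ)/def2-SVP this step's barrier moves by -8.6 kcal/mol: from 11.3 kcal/mol to 2.7 kcal/mol. Over 61 steps of the class, computed alike, that change has a median of -9.1 kcal/mol; its middle eight tenths run from -10.1 kcal/mol to -7.9 kcal/mol: this step lies inside that span. For a next step of this class computed alike, add the class's median to its barrier at B3LYP/def2-SVP and allow 1.2 kcal/mol either way for the barrier at B3LYP-D3(BJ)/def2-SVP: of the steps counted, eight of ten or more bear that out. Taken as it is, this step's barrier at B3LYP/def2-SVP misses the one at B3LYP-D3(BJ)/def2-SVP by 8.6 kcal/mol; with the median added it reads 2.2 kcal/mol and misses by 0.5 kcal/mol: within the allowance. This step is not among the 61 steps counted.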